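Along the path of `CO[C:9]1([OH:6])C[CH:8]1C.O=[C:4]=[NH:7]>>CO[C:9](C[CH:8](C)[C:4](=O)[NH2:7])=[O:6]`, which bonds change, where does the transition state lie, and do the bonds change together or one after the other?

Start with the structures as drawn. `CO[C:9]1([OH:6])C[CH:8]1C` is a three-membered carbon ring. Its carbon C9 carries a methoxy group and a hydroxyl group, with O6 as the hydroxyl oxygen and H6 as its hydrogen. The neighbouring ring carbon C8 carries a methyl group and one hydrogen, and the third ring member is a methylene group. The other molecule, `[NH:7]=[C:4]=O`, has the carbon C4 in the middle, double-bonded to an oxygen on one side and to N7 on the other, and N7 carries one hydrogen.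

In `CO[C:9](=[O:6])C[CH:8](C)[C:4]([NH2:7])=O` the three-membered ring is gone. C9 now bears the methoxy group and a doubly bonded O6: an ester group. C4 is bonded to C8, to its oxygen and to N7, and N7 carries two hydrogens: an amide group. C8 keeps its methyl group, and the methylene group still links C8 to C9.

The drawings give the list of changes. Two bonds form, C8-C4 and N7-H6. Two bonds break, C8-C9 and O6-H6. C9-O6 rises to a double bond, and C4-N7 drops to a single bond. H6 thus passes from O6 to N7. The reacting atoms C8, C9, O6, H6, N7 and C4 form a ring of six atoms at the transition state.

What does the drawing leave open? Where on the path does the transition state lie, and how high is it? How far has each bond come there?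

The answer now needs the calculation, and unless something else is named, an energy here is an electronic energy at B3LYP-D3(BJ)/def2-SVP in the gas phase, and a barrier is counted from the complex of the two partners. Also, by bond order is meant the Wiberg bond order in the IAO basis, by charge the IAO charge. The atoms to watch are those of the two forming bonds, C8-C4 and N7-H6, and of the two breaking bonds, C8-C9 and O6-H6. At 27% of the stretch of the path in which the bonds change the electronic energy at B3LYP-D3(BJ)/def2-SVP in the gas phase is 32.9 kcal/mol above the complex of the two partners, with C8-C4 at 2.40 Å (bond order 0.16), N7-H6 at 1.62 Å (0.17), C8-C9 at 1.79 Å (0.64), O6-H6 at 1.00 Å (0.69).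

Where does the transition state lie? The transition state comes at 38% of the stretch of the path in which the bonds change. Judged by how far the bond changes have come, the transition state is early. The climb to this saddle point comes out as a 35.1 kcal/mol barrier in electronic energy above the complex of the two partners at B3LYP-D3(BJ)/def2-SVP in the gas phase. Beside it stands a 39.9 kcal/mol barrier in electronic energy above the complex of the two partners at ωB97M-V/def2-TZVP//B3LYP-D3(BJ)/def2-SVP in the gas phase.

How do the bonds compare at the saddle point? Taking the broken ring bond against the two bonds to H6, at the transition state, C8-C9 is further along than N7-H6, and at the transition state, O6-H6 is less advanced than C8-C9. For the hydrogen itself, at the transition state, O6-H6 and N7-H6 are about equally far along.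

Do the bonds change together or one after the other? Along the path the bonds change in one stage. For the two carbon-carbon bonds, C8-C9 reaches half of its change at 38% of the stretch of the path in which the bonds change, and C8-C4 reaches half of its change at 49% of that stretch. For the two bonds to H6, O6-H6 reaches half of its change at 49% of that stretch, and N7-H6 reaches half of its change at 50% of that stretch.

What to look at next is where H6 stands between O6 and N7, and where C8 stands between C4 and C9. At 75% of the stretch of the path in which the bonds change the electronic energy at B3LYP-D3(BJ)/def2-SVP in the gas phase is 3.1 kcal/mol below the complex of the two partners, with C8-C4 at 1.94 Å (bond order 0.75), N7-H6 at 1.03 Å (0.81), C8-C9 at 2.17 Å (0.07), O6-H6 at 1.66 Å (0.09). At 75% of that stretch the path is not yet at its end: the energy there lies 41.1 kcal/mol above the minimum at the product end of the path. The calculation gives a reaction energy of -44.2 kcal/mol in electronic energy between the minima at the two ends of the path at B3LYP-D3(BJ)/def2-SVP in the gas phase.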